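`[CH3:8][OH:4].C[C:2](C)=[N:7]c1cccc(C#N)c1>>[CH2:8]=[O:4].C[CH:2](C)[NH:7]c1cccc(C#N)c1`

`[CH3:8][OH:4].C[C:2](C)=[N:7]c1c(F)c(F)c(F)c(F)c1F>>[CH2:8]=[O:4].C[CH:2](C)[NH:7]c1c(F)c(F)c(F)c(F)c1F`

As drawn, from left to right, either reaction is an uncatalysed transfer of two hydrogens from an alcohol to an imine.

The 3-cyanophenyl member and the pentafluorophenyl member share one alcohol, methanol, with its carbon C8 and its oxygen O4. They also share the imine carbon C2, which carries two methyl groups and is doubly bound to N7. The two hydrogens that change partners are the same in both reactions: H8, which methanol holds on C8, and H4, which it holds on O4. H8 passes from carbon to carbon: H8-C8 breaks and H8-C2 forms. H4 passes from oxygen to nitrogen: O4-H4 breaks and H4-N7 forms. C8-O4 rises to a double bond, and C2-N7 drops to a single bond.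

The one group changed is the aryl group, and it sits directly on N7, an atom that gains a bond. In the 3-cyanophenyl member, a benzene ring is joined to N7 and carries a cyano group on the ring carbon meta to that junction. In the pentafluorophenyl member, the ring joined to N7 carries a fluorine atom on each of its five other carbons. One product of both reactions is formaldehyde, made up of C8 and O4 with their remaining hydrogens. The other is a secondary amine, in which C2 holds the former H8 beside its two methyl groups and N7 holds the former H4 beside its aryl group.

The geometries come from B3LYP-D3(BJ)/def2-SVP for both kinds of energy, the harmonic frequencies from the same level; every barrier below is computed at B3LYP-D3(BJ)/def2-SVP in the gas phase; a gap is called only where it is larger than 1.0 kcal/mol; both members' barriers are counted from the separated molecules; the free energies are for 298.15 K, each molecule taken as an ideal gas at 1 atm; the free energy, unlike the electronic energy, counts that two separate molecules give up free motion to reach one saddle point.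

The barriers in electronic energy are 19.3 kcal/mol for the 3-cyanophenyl member and 23.5 kcal/mol for the pentafluorophenyl member; the gap is 4.2 kcal/mol, and the lower barrier is the 3-cyanophenyl member's.

In free energy the barrier is 31.6 kcal/mol for the 3-cyanophenyl member and 34.4 kcal/mol for the pentafluorophenyl member; the gap is 2.8 kcal/mol, and the lower barrier is the 3-cyanophenyl member's.

From electronic energy to free energy the 3-cyanophenyl member's barrier moves by +12.3 kcal/mol and the pentafluorophenyl member's by +10.9 kcal/mol; the pentafluorophenyl member's barrier less the 3-cyanophenyl member's makes a gap of +4.2 kcal/mol before the change and of +2.8 kcal/mol after, a move of 1.4 kcal/mol.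

For the 166 pairs counted in this class, which 154 reactions make up, the sizes of the moves have these medians: 10.4 kcal/mol for a barrier, 0.5 kcal/mol for a gap; for eight of ten gaps the move is 0.9 kcal/mol or less; where the gap is called in electronic energy, in 95 pairs, the order holds in free energy in 77, turns in none and is too close to call in 18; the count holds this pair too.

If a further pair of this class is in question, the gap in free energy is usually found within 0.9 kcal/mol of the gap in electronic energy; the barriers themselves move at least twice as far: 10.4 kcal/mol in the median against 0.5 kcal/mol; the 0.9 kcal/mol comes from the spread of the gaps' moves and holds nothing of the error of the harmonic treatment.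

Here the gap moves by 1.4 kcal/mol and so lies beyond the 0.9 kcal/mol that eight of ten keep; the 3-cyanophenyl member has the lower barrier in electronic energy and in free energy alike: the order holds.

How often such an estimate holds was counted on some computed cases of the class; for further cases it may hold less often.

Outside that comparison, on the same geometries, the more reliable ωB97M-V/def2-TZVP gives electronic barriers of 31.0 kcal/mol for the 3-cyanophenyl member and 34.8 kcal/mol for the pentafluorophenyl member.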